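Begin at the reactant end of the path, before any bond has started to change, and look at the step with its labels: `C[c:9]1[n:3][n:5](-c2cccc(-c3ccco3)c2)[c:2](=O)[o:4]1>>C[C:9]#[N+:3][N-:5]c1cccc(-c2ccco2)c1.O=[C:2]=[O:4]`. As drawn, from left to right, this step is a loss of carbon dioxide from a 1,3,4-oxadiazol-2(3H)-one to a nitrile imine.

What do you have on the left? One neutral molecule, `C[c:9]1[n:3][n:5](-c2cccc(-c3ccco3)c2)[c:2](=O)[o:4]1`, built around a five-membered ring. Walk round that ring with me: C9, N3, N5, C2, O4, and back to C9. How is the ring oxygen held? O4 is bonded to C9 on one side and to C2 on the other.

What sits on these atoms? C9 bears a methyl group and carries nothing else outside the ring. N3 bears no substituent at all: it is bonded to C9 and N5 and to nothing else. N5 bears an aryl group, a phenyl ring joined directly to N5. That phenyl ring carries a furan ring meta to the nitrogen, and the furan is joined through the carbon next to its own oxygen. C2 carries a carbonyl oxygen outside the ring, an atom with no label. Read the neighbours off the drawing and you see that C2 stands between N5 and O4, while C9 stands between N3 and O4.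

Now, what must happen to reach the right-hand side? Two bonds break, C9-O4 and N5-C2, and both of them are ring bonds. No new bond forms between atoms that were apart. Once both are cut, the ring is gone and the molecule has become two.

What leaves? C2 goes with its carbonyl oxygen and with O4, and that makes carbon dioxide, `O=[C:2]=[O:4]`, in which C2-O4 rises to a double bond. What stays behind? You are left with an open chain of C9, N3 and N5, `C[C:9]#[N+:3][N-:5]c1cccc(-c2ccco2)c1`, with the methyl group still on C9 and the aryl group still on N5. The link between C9 and N3, a double bond in the ring as drawn, is a triple bond in this chain. There N3 carries a formal positive charge and N5 a formal negative charge.

Counted from the minimum at the reactant end of the path, the energies are electronic, at B3LYP-D3(BJ)/def2-SVP in the gas phase; how far a bond has come is measured by the share made of its change in Wiberg bond order from end to end of the path. This step's barrier is 54.1 kcal/mol and its reaction energy +38.3 kcal/mol. The saddle point has C9-O4 at 2.31 Å (bond order 0.14) and N5-C2 at 1.76 Å (bond order 0.54). 70%: so far, on the mean, the two breaking bonds have come at the saddle point; over 44 steps of the class, computed alike, the median is 70%, and the middle eight tenths run from 68% to 70%: this step lies at the upper edge of that span, within a point of its end. Of these steps the half with a reaction energy of +37.1 kcal/mol or under has its saddle points at a median of 70%, the other half at 70%: within a point of each other: in this class the two halves do not part; this step is of the more uphill half. Beside two other classes computed alike, from the most downhill on, each with its median reaction energy and the median of how far the bonds have come at its saddle points: 229 steps of the kind a diimide reduction of an alkene: -71.4 kcal/mol, 21%; 195 steps of the kind a rearrangement of an isocyanide to a nitrile: -19.3 kcal/mol, 61%; this step's own class, 44 steps: +37.1 kcal/mol, 70%. In 98 of every 100 steps of this step's class the bond that stands in C9-O4's place is further along at the saddle point than the one in N5-C2's, in 0 the other way round; in 2 the two are level or no call can be made; in this step C9-O4 is the further along. On a next step of this step's class allow for 2 points to either side of the class's median: eight of ten or more of its steps lie within that.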